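`CC(C)(C)[C:9]#[N+:4][CH-:6]/[CH:3]=[CH:7]/C`

What has to be known before anything else is what is bonded to what. A tert-butyl group sits on C9, and a methyl group sits on C7, which also carries one hydrogen. C6 and C3 each carry one hydrogen, and N4 stands between C9 and C6. N4 bears the formal positive charge and C6 the formal negative one. The whole change as drawn is `CC(C)(C)[C:9]#[N+:4][CH-:6]/[CH:3]=[CH:7]/C>>CC(C)(C)[C:9]1=[N:4][CH:6]=[CH:3][C@@H:7]1C`. As drawn, from left to right, this step is a 1,5-electrocyclisation of a C-vinyl nitrile ylide.

The drawing fixes what has to happen to the bonds. C9-C7 forms. C3-C7 drops to a single bond, C9-N4 drops to a double bond, and C6-C3 rises to a double bond. The product is drawn with a five-membered ring that holds one nitrogen atom, and it carries neither formal charge.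

The structures supply no energy, and a careful reader has three demands here. How high is the barrier of this step? From which point on the path is it counted? Does its value depend on the level of theory? A single number quoted with none of these terms attached cannot be checked.

So the terms come first: energies are given in electronic energy at ωB97M-V/def2-TZVP//B3LYP-D3(BJ)/def2-SVP in the gas phase and a barrier is counted from the reactant at its lowest located minimum, unless something else is named. For this step, the calculation finds a 9.5 kcal/mol barrier in electronic energy above the reactant at its lowest located minimum at ωB97M-V/def2-TZVP//B3LYP-D3(BJ)/def2-SVP in the gas phase.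

What happens if the count starts at another point? The path itself offers a second starting point, which yields a 9.4 kcal/mol barrier in electronic energy above the minimum at the reactant end of the path at ωB97M-V/def2-TZVP//B3LYP-D3(BJ)/def2-SVP in the gas phase.

The next thing to ask is what the number owes to the level of theory. The geometries can stay fixed while the energy is worked out anew at each level. On the geometries optimised at B3LYP-D3(BJ)/def2-SVP, the saddle point's and those of the minima on both sides, the barrier in electronic energy above the reactant at its lowest located minimum in the gas phase comes to 12.8 kcal/mol at B3LYP-D3(BJ)/def2-SVP, 12.3 kcal/mol at B3LYP-D3(BJ)/def2-TZVP, 12.7 kcal/mol at M06-2X/def2-TZVP, 11.8 kcal/mol at ωB97X-D/def2-SVP and 9.5 kcal/mol at ωB97M-V/def2-TZVP.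

How far does a given level move the barrier against the level of the geometries? Two comparisons answer that. In electronic energy in the gas phase, the change from B3LYP-D3(BJ)/def2-SVP to B3LYP-D3(BJ)/def2-TZVP//B3LYP-D3(BJ)/def2-SVP moves the barrier, counted from the reactant at its lowest located minimum, by 0.5 kcal/mol: the two values count as about the same. For the second comparison, in electronic energy in the gas phase, the change from B3LYP-D3(BJ)/def2-SVP to M06-2X/def2-TZVP//B3LYP-D3(BJ)/def2-SVP moves the barrier, counted from the reactant at its lowest located minimum, by 0.1 kcal/mol: the two values count as about the same.

One demand remains: where does the step lead? The step shows a reaction energy that comes to -46.7 kcal/mol in electronic energy between the minima at the two ends of the path at ωB97M-V/def2-TZVP//B3LYP-D3(BJ)/def2-SVP in the gas phase. The same step has a reaction energy that comes to -36.9 kcal/mol in electronic energy between the minima at the two ends of the path at B3LYP-D3(BJ)/def2-SVP in the gas phase.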